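In `CC/[CH:1]=[N+:6](/C)[CH2-:7].C[C:2]#[C:8]Br>>CC[C@H:1]1[N:6](C)[CH2:7][C:2](C)=[C:8]1Br` the bonds that have to be made are C1-C8 and C7-C2. As drawn, from left to right, this step is a 1,3-dipolar cycloaddition of an azomethine ylide to an alkyne. The azomethine ylide, `[CH2-:7]/[N+:6](C)=[CH:1]\CC`, is a chain of three atoms, C1, N6 and C7, with a formal positive charge on N6 and a formal negative charge on C7. C1 is double-bonded to N6 and carries an ethyl group and one hydrogen, N6 carries a methyl group, and C7 is a methylene end. The alkyne, `C[C:2]#[C:8]Br`, has its triple bond between C2, which carries a methyl group, and C8, which carries the bromine. The product side holds one neutral molecule, `CC[C@@H:1]1[C:8](Br)=[C:2](C)[CH2:7][N:6]1C`, whose five-membered ring consists of C1, N6, C7, C2 and C8. In this ring C1-N6 drops to a single bond, and C8-C2 drops to a double bond, the one multiple bond of the ring. The ethyl group and the bromine stand on neighbouring ring atoms, C1 and C8, and the methyl group on C2 stands next to the methylene carbon C7. The formal charges on N6 and C7 are gone. C1 is a stereocentre in the product, drawn in one configuration. For both reaction energies the reactant side's energy is taken off the product side's: a difference between the separate, relaxed molecules of the two sides; everything here is at B3LYP-D3(BJ)/def2-SVP in the gas phase, the geometries and harmonic frequencies too; in this class two molecules become one; free energies are for ideal gases at 298.15 K, each species at 1 atm. This step has an electronic reaction energy of -91.9 kcal/mol; in free energy it stands at -73.5 kcal/mol: a correction of +18.4 kcal/mol. By itself the entropy term is +14.8 kcal/mol: of two molecules' translation and rotation only one molecule's is left in the product; the remaining +3.6 kcal/mol of the correction comes from zero-point energy and thermal enthalpy. Over all 22,021 computed steps in which two molecules become one, whatever their class, none larger than 28 non-hydrogen atoms, around a median of +18.1 kcal/mol, four in five of the corrections lie from +16.1 kcal/mol to +19.7 kcal/mol; without a class to go by, the estimate is the electronic reaction energy plus 18.1 kcal/mol, give or take 2.0 kcal/mol. The margin is too narrow for some kinds of joining, though, whose correction is only about 15 kcal/mol. Narrowed to this class (482 counted steps) the median correction is +17.9 kcal/mol and four in five fall between +16.3 kcal/mol and +19.5 kcal/mol; this step lies inside that range. On a further step of the class the estimate of the reaction energy in free energy is its electronic reaction energy plus 17.9 kcal/mol, give or take 1.6 kcal/mol (how far that range reaches from its median); a margin here is on the correction alone, not on the reaction energy's own accuracy. Worked on this step, the rule by the count of molecules gives -73.8 kcal/mol; computed: -73.5 kcal/mol; 0.3 kcal/mol apart, inside the count's margin of 2.0 kcal/mol. The class's rule yields -91.9 kcal/mol plus 17.9 kcal/mol, that is -74.0 kcal/mol, and leaves 0.5 kcal/mol to the computed -73.5 kcal/mol: inside the class's margin of 1.6 kcal/mol; of the two the rule by the count of molecules lands nearer.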